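On seeing the structures, the forecaster pictured a ring whose two ends should differ. The step as drawn is `O=c1o[cH:8][cH:5][cH:7][cH:9]1.CCC[CH:6]=[CH2:2]>>CCC[C@H:6]1[C@@H:9]2C(=O)O[C@@H:8]([CH:5]=[CH:7]2)[CH2:2]1`. As drawn, from left to right, this step is a Diels-Alder reaction of a 2-pyrone with an alkene. Partner A is `O=c1[cH:9][cH:7][cH:5][cH:8]o1`, which bears C5, C7, C8 and C9, and partner B is `[CH2:2]=[CH:6]CCC`, which bears C2 and C6. C8 is the ring carbon next to the ring oxygen, C9 is the ring carbon next to the carbonyl group, C2 is the bare methylene end of the alkene, and C6 is the alkene carbon that carries the propyl chain. The bonds to form are C9-C6 and C8-C2.

What has to be known first is how far apart those two bonds stand at the saddle point. The forecaster reasoned that the ring oxygen would donate into C8 and that the carbonyl group would withdraw from C9. It thought that the weak alkyl donor on the alkene should leave the two new bonds only moderately apart. The forecaster expected C8-C2 to be the shorter of the two, because C6 should be harder to reach and because it mistook C9 for the less nucleophilic ring carbon, though C9 is in fact the more nucleophilic end of the diene. It guessed a distance for each bond from that reasoning.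

What should the climb cost? The forecaster expected a simple alkene to be a poor match for the ring, and it reasoned that the ring would have to give up a good part of its delocalization. The forecaster judged that the alkyl substitution would add slightly to the cost. It guessed a barrier from those costs with zero-point energy included. Partners neither strongly activated nor strongly polarized should give a transition state in the middle of the path.

Now the structures on the path itself. Does the path pause anywhere on the way? The path runs in one stage. The optimised saddle point shows a C9-C6 distance of 2.32 Å at the transition state, and on that bond the forecast of 2.38 Å for C9-C6 is 0.06 Å longer than the calculated value and counts as a hit. The bond at the other end of the ring comes out with a C8-C2 distance of 2.11 Å. The forecast of 2.18 Å for C8-C2 is 0.07 Å longer than the calculated value and counts as a hit. Set side by side, C8-C2 at the transition state, 2.11 Å, is shorter than C9-C6, 2.32 Å. How much distance is left to close? The calculation places a C9-C6 distance of 1.57 Å at the product end of the path and a C8-C2 distance of 1.54 Å.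

How far has each bond travelled, then? Bond orders are Wiberg bond orders in the IAO basis, at B3LYP-D3(BJ)/def2-SVP. For the two forming bonds the computed structure has C9-C6 with a bond order of 0.33 at the transition state and C8-C2 with a bond order of 0.43. Inside the ring stand C9-C7 with a bond order of 1.38, C7-C5 with a bond order of 1.48 and C5-C8 with a bond order of 1.33. The carbons of the alkene are joined by C6-C2 with a bond order of 1.48. C9-C6 has covered 35% of the way to its product bond order, and C8-C2 has covered 44% of the way to its product bond order. On average the two forming bonds stand at 39% of their change in bond order, with a synchronicity of 0.88 at the transition state. The blind forecast that the transition state would be central does not hold: the saddle point is early.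

What does the climb cost, and where does the cost go? The level is ωB97M-V/def2-TZVP//B3LYP-D3(BJ)/def2-SVP in the gas phase, the energies are given in electronic energy with zero-point energy and a barrier is counted from the separated molecules, unless something else is named. Pulling the saddle point apart into its two distorted partners answers the second part. The 22.1 kcal/mol of electronic energy to distort partner A, the 11.4 kcal/mol of electronic energy to distort partner B and the electronic interaction energy of -17.2 kcal/mol between them add up to the barrier of 16.3 kcal/mol in electronic energy above the separated molecules at B3LYP-D3(BJ)/def2-SVP in the gas phase. Which pair of frontier orbitals lies closer in energy? The gap from the HOMO of partner A to the LUMO of partner B at B3LYP-D3(BJ)/def2-SVP, 7.1 eV, is larger than the gap from the HOMO of partner B to the LUMO of partner A at B3LYP-D3(BJ)/def2-SVP, 5.1 eV. And what separates the two ends of the path? Between them lies a -26.3 kcal/mol reaction energy at ωB97M-V/def2-TZVP//B3LYP-D3(BJ)/def2-SVP in the gas phase, in electronic energy with zero-point energy, between the separate, relaxed molecules of the two sides. One height remains to be asked for. The calculation arrives at a barrier of 21.7 kcal/mol at ωB97M-V/def2-TZVP//B3LYP-D3(BJ)/def2-SVP in the gas phase, in electronic energy with zero-point energy, above the separated molecules, and the blind forecast of 26.0 kcal/mol for the barrier in electronic energy with zero-point energy above the separated molecules at ωB97M-V/def2-TZVP//B3LYP-D3(BJ)/def2-SVP in the gas phase lies 4.3 kcal/mol over the calculated value.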